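The reactant `C=[C:7]1O[CH:1]=[CH:8][C:4]1=[O:2]` is drawn as a five-membered ring. C7 carries a methylene group outside the ring and is bonded to the ring oxygen on one side and to the carbonyl carbon C4 on the other. C4 bears O2 and is bonded to C8, which is drawn with a double bond to C1. C1 in turn is bonded to the ring oxygen.

What has to change to reach `C=[C:7]1O[CH:1]1[CH:8]=[C:4]=[O:2]`? C7-C4 breaks, and C7-C1 forms. In the product C7, the oxygen and C1 make up a three-membered ring, still with the methylene group on C7. C1-C8 drops to a single bond, and C4-C8 rises to a double bond. C4 now stands outside any ring, held between C8 and O2 by two double bonds.

What do the reacting atoms look like at the saddle point? Four of the five labelled atoms lie in a ring there, and one of the changing bonds lies outside that ring. The saddle point and the minima on both sides of it were optimised at B3LYP-D3(BJ)/def2-SVP in the gas phase. The two other levels are single points on those geometries.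

How high is the climb, and how does the number depend on the level named with it? A convention is needed before any energy is given: energies are given in electronic energy at B3LYP-D3(BJ)/def2-SVP in the gas phase, unless something else is named, and a barrier is counted from the minimum at the reactant end of the path.

What does the change to each of the other two levels do to the barrier? For one of them, set against B3LYP-D3(BJ)/def2-SVP, M06-2X/def2-TZVP//B3LYP-D3(BJ)/def2-SVP lowers the barrier, counted from the minimum at the reactant end of the path, by 2.4 kcal/mol, both in electronic energy in the gas phase. For the other, set against B3LYP-D3(BJ)/def2-SVP, ωB97M-V/def2-TZVP//B3LYP-D3(BJ)/def2-SVP lowers the barrier, counted from the minimum at the reactant end of the path, by 1.4 kcal/mol, both in electronic energy in the gas phase.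

What are the barriers themselves? In the same order of levels, the barrier in electronic energy above the minimum at the reactant end of the path in the gas phase, always with the saddle point and the minima on both sides as optimised at B3LYP-D3(BJ)/def2-SVP, comes to 87.8 kcal/mol at B3LYP-D3(BJ)/def2-SVP, 85.4 kcal/mol at M06-2X/def2-TZVP and 86.4 kcal/mol at ωB97M-V/def2-TZVP.

Where does the product end of the path lie in energy? The geometry's own level yields a 42.3 kcal/mol reaction energy in electronic energy between the minima at the two ends of the path at B3LYP-D3(BJ)/def2-SVP in the gas phase. The next level in the order has a 37.6 kcal/mol reaction energy in electronic energy between the minima at the two ends of the path at M06-2X/def2-TZVP//B3LYP-D3(BJ)/def2-SVP in the gas phase. The remaining single points come to a 38.6 kcal/mol reaction energy in electronic energy between the minima at the two ends of the path at ωB97M-V/def2-TZVP//B3LYP-D3(BJ)/def2-SVP in the gas phase.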